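`CO[c:5]1oc(=O)[cH:9][cH:4][cH:7]1.FC(F)(F)[C:8]#[CH:2]>>CO[C@:5]12OC(=O)[C@H:9]([CH:4]=[CH:7]1)[CH:2]=[C:8]2C(F)(F)F`

`CO[c:5]1oc(=O)[cH:9][cH:4][cH:7]1.CS[C:8]#[CH:2]>>CO[C@@:5]12OC(=O)[C@@H:9]([CH:4]=[CH:7]1)[CH:2]=[C:8]2SC`

The pair shown is made of two reactions of a single class: from left to right as drawn, a Diels-Alder reaction of a 2-pyrone with an alkyne each time.

One group is exchanged between the two structures: the trifluoromethyl member carries a trifluoromethyl group on C8, and the methylthio member carries a methylthio group on C8, joined through sulfur. The left-hand side of each reaction holds two separate molecules. One is the pyrone, whose ring runs through C5, C7, C4 and C9, then the carbonyl carbon and the ring oxygen. The other is the alkyne, in which C8 is triply bonded to C2 and C2 bears a hydrogen. The right-hand side of each reaction holds one bicyclic molecule. In both reactions, the right-hand side has two bonds that the left-hand side lacks: C9-C2 and C5-C8. Three bridges of two atoms each now join C5 and C9: the ring oxygen with the carbonyl carbon, C7 with C4, and C8 with C2. No bond between two atoms is gone on the right-hand side. C2-C8 drops from a triple to a double bond, C9-C4 and C7-C5 drop to single bonds, and C4-C7 rises to a double bond. The changed group therefore stands, on the left-hand side, directly on an alkyne carbon whose bonds change. On the right-hand side it stands on that same atom, C8, which is bonded to C5 and C2.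

Only the kind of energy changes; level and medium stay B3LYP-D3(BJ)/def2-SVP and the gas phase; lower means more negative or less positive, and a lower member is named only where the two differ by more than 1.0 kcal/mol; one definition serves both members: right-hand side less left-hand side, taken between the separate, relaxed molecules of the two sides; the same structures, optimised at B3LYP-D3(BJ)/def2-SVP, are used for both kinds of energy, and the harmonic frequencies come from that level; in the free energies the temperature is 298.15 K and each molecule is an ideal gas at 1 atm; both reactions join two molecules into one; the entropy lost with the free motion of two molecules enters only the free energy, with a plus sign.

In electronic energy the reaction energy of the trifluoromethyl member is -36.7 kcal/mol and that of the methylthio member -33.5 kcal/mol; the difference comes to 3.2 kcal/mol, and the lower value belongs to the trifluoromethyl member.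

Taken in free energy, the reaction energy is -19.4 kcal/mol in the trifluoromethyl member's case and -15.4 kcal/mol in the methylthio member's, so that the trifluoromethyl member lies 4.0 kcal/mol lower.

The difference, the methylthio member's reaction energy less the trifluoromethyl member's, is itself a reaction energy: that of a formal exchange, the methylthio member's reaction run forwards and the trifluoromethyl member's run backwards.

Between electronic energy and free energy the shifts in reaction energy are +17.3 kcal/mol for the trifluoromethyl member, +18.1 kcal/mol for the methylthio member; the difference between the two changes by 0.8 kcal/mol, from +3.2 kcal/mol to +4.0 kcal/mol.

From 315 reactions of this class 533 pairs were formed and counted: this change of the kind of energy shifts a reaction energy by 17.9 kcal/mol and the difference within a pair by 0.6 kcal/mol, median sizes; in eight pairs out of ten the difference changes by at most 1.9 kcal/mol; for the 414 pairs that can be ranked in electronic energy, the ranking in free energy is the same in 359, reversed in 2 and too close to call in 53; this pair was itself counted.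

Looking ahead to the next pair of this class, estimate the difference in free energy by the one in electronic energy; eight times out of ten the two lie within 1.9 kcal/mol; the ranking is kept in 359 of 414 ranked pairs; the 0.6 kcal/mol of a difference compares with 17.9 kcal/mol for a reaction energy on its own: at least double; what is measured is the change of the kind of energy, not the error of the harmonic treatment.

This pair's own difference changes by 0.8 kcal/mol between the two settings, within the rule's 1.9 kcal/mol; in electronic energy as in free energy, the lower reaction energy belongs to the trifluoromethyl member.

How often such an estimate holds was counted on some computed cases of the class; for further cases it may hold less often.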